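What sort of step is `CC[N+:5](=[CH2:4])[O-:7].CO[CH:3]=[CH2:1]>>CC[N:5]1[CH2:4][C@H:3](OC)[CH2:1][O:7]1`, and what does its path look like?

The step drawn here, read from left to right, is a 1,3-dipolar cycloaddition of a nitrone to an alkene.

Let us begin at the reactant end of the path, where each molecule still has the bonds you see on the left of the arrow. In `CC[N+:5](=[CH2:4])[O-:7]` the central atom is N5, which carries an ethyl group and a formal positive charge. N5 is doubly bonded to the methylene carbon C4 and singly bonded to O7, and O7 carries a formal negative charge. In `CO[CH:3]=[CH2:1]` C3 carries the methoxy group and is doubly bonded to the methylene carbon C1.

Now compare the right side, `CC[N:5]1[CH2:4][C@H:3](OC)[CH2:1][O:7]1`. Two bonds form: C4-C3 ties the carbon of the nitrone to the carbon with the methoxy group, and O7-C1 ties the oxygen of the nitrone to the methylene carbon. Going round the new ring you meet N5, C4, C3, C1 and O7, five atoms, and neither N5 nor O7 has a formal charge any more. C4-N5 drops to a single bond, and C3-C1 drops to a single bond. The path in question is the exo one, with methoxy as the reference group. Two things remain open: how high the climb is, and where along the path the transition state lies.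

Before we walk along the path, here is how to read what comes. Unless the sentence names something else, read every energy as electronic energy at B3LYP-D3(BJ)/def2-SVP in the gas phase and every barrier as measured from the complex of the two partners. Bond orders are Wiberg bond orders in the IAO basis.

Now watch two pairs of atoms, C4 with C3 and O7 with C1. The point at 4% of the stretch of the path in which the bonds change has an electronic energy at B3LYP-D3(BJ)/def2-SVP in the gas phase of 9.0 kcal/mol above the complex of the two partners, with 2.66 Å for C4-C3 (bond order 0.06), 2.53 Å for O7-C1 (0.06). The path has a single stage.

How high is the barrier on this path? The calculation gives a 22.1 kcal/mol barrier above the complex of the two partners, in electronic energy at B3LYP-D3(BJ)/def2-SVP in the gas phase. Beside it stands a 25.2 kcal/mol barrier above the complex of the two partners, in electronic energy at ωB97M-V/def2-TZVP//B3LYP-D3(BJ)/def2-SVP in the gas phase.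

Where does the transition state lie? The transition state comes at 50% of the stretch of the path in which the bonds change.

How far have the forming bonds come at that place? At the transition state the two forming bonds stand, on average, at 43% of their change in bond order; under 40% counts as early and over 60% as late, so it is central; the per cent of the stretch measures something else, the place on the way.

Look once more at C4-C3 and O7-C1 there. The point at 50% of the stretch of the path in which the bonds change has an electronic energy at B3LYP-D3(BJ)/def2-SVP in the gas phase of 22.1 kcal/mol above the complex of the two partners, with 2.11 Å for C4-C3 (bond order 0.44), 2.07 Å for O7-C1 (0.39).

The path goes on beyond the point at 50% of that stretch: the energy there is still 39.0 kcal/mol above the minimum at the product end of the path. The whole step comes to a -16.9 kcal/mol reaction energy between the minima at the two ends of the path, in electronic energy at B3LYP-D3(BJ)/def2-SVP in the gas phase.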